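Which bonds are made and broken in `c1ccc([C@@H:5]2[CH2:7][c:1]3cccc[c:8]32)cc1>>c1ccc(/[CH:5]=[c:8]2\cccc[c:1]2=[CH2:7])cc1`? C5-C7 breaks. No new connection between atoms is made, and three bonds change their order. C5-C8 rises to a double bond, C1-C7 rises to a double bond, and C1-C8 drops to a single bond.

What does the starting structure hold? The reactant has a four-membered ring fused to a benzene ring, and the two rings share one bond. C5 is a ring carbon that carries the phenyl group and one hydrogen, and it is bonded to C7 and C8. C7 is the methylene carbon, joined to C5 and C1. C1 and C8 are the two carbons shared with the benzene ring.

What is left of the four-membered ring in the product? C5-C7 is the one bond of that ring that breaks, so the ring opens. The atoms C5, C8, C1 and C7 then form an open chain, with a double bond at each end and a single bond in the middle.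

What becomes of the six-membered ring? It stays closed, but it is no longer drawn as a benzene ring. C1 and C8 each carry a double bond pointing out of the ring, and the other four ring carbons share two double bonds. The phenyl group on C5 stays a benzene ring on both sides of the reaction.

What happens at the stereocentre? C5 is the one stereocentre of the reactant, and in the product it is a doubly bonded carbon with one hydrogen. The product is drawn with one geometry at that double bond: the phenyl group stands cis to the ring carbon next to C8 and trans to C1.

How high is the barrier of this ring opening?

No structure was relaxed in a solvent: each number there rests on single points at the gas-phase geometries and is set against the gas phase; energies are electronic, at B3LYP-D3(BJ)/def2-SVP, the barrier counted from the minimum at the reactant end of the path; 0.5 kcal/mol or less counts as about the same. The calculation gives this ring opening a barrier of 32.3 kcal/mol in the gas phase.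

For acetonitrile, the conductor-like model lowers the barrier by 0.2 kcal/mol; SMD raises it by 0.5 kcal/mol: both count as about the same as in the gas phase. For toluene, the conductor-like model lowers the barrier by 0.1 kcal/mol; SMD raises it by 0.7 kcal/mol: the first counts as about the same as in the gas phase. Between the two solvents in the conductor-like model the barrier differs by 0.1 kcal/mol, which counts as about the same.

Charges are IAO charges. The labelled atoms are, as drawn, the phenyl-bearing carbon C5, the methylene carbon C7 and the two ring carbons C1 and C8: C5-C7 breaks, C5-C8 and C1-C7 rise to double bonds, and C1-C8 drops to a single bond. The labelled atoms bear about as much charge, whatever its sign, at the transition state as at the reactant end of the path. Take 100 steps computed alike whose labelled atoms bear about as much charge, signs aside, at the transition state: acetonitrile in the conductor-like model lowers the barrier in 51 of them, leaves it about the same in 33 and raises it in 16; this step is among the 33 with about the same barrier; in SMD acetonitrile leaves this step's barrier about the same.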